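`O=[N+]([O-])/[CH:7]=[CH:2]/[CH:4]=[CH2:9].C=CC(=O)[CH:6]=[CH2:5]`

Two bonds have to be made: C9-C5 forms and C7-C6 forms. No bond breaks outright. In the drawn structures C9-C4, C2-C7 and C5-C6 each drop to a single bond, while C4-C2 rises to a double bond.

Which molecules bring these atoms? The chain C7, C2, C4, C9 belongs to `O=[N+]([O-])/[CH:7]=[CH:2]/[CH:4]=[CH2:9]`, with the nitro group on C7. The pair C6 and C5 is one vinyl arm of `C=CC(=O)[CH:6]=[CH2:5]`, with the carbonyl carbon attached to C6. The product is `C=CC(=O)[C@H:6]1[C@@H:7]([N+](=O)[O-])[CH:2]=[CH:4][CH2:9][CH2:5]1`, a ring in which C6 and C7, the carbons bearing the acyl group and the nitro group, are neighbours.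

What does the saddle point look like? The reacting atoms form a ring of six atoms there, in the endo arrangement, with the four-carbon chain s-cis. The saddle point and the minima on both sides were optimised at B3LYP-D3(BJ)/def2-SVP in the gas phase; every other level named below is a single point on those geometries.

How high is the barrier, and how does the number depend on the level that evaluates it? A convention comes before any energy: what follows is electronic energy at B3LYP-D3(BJ)/def2-SVP in the gas phase wherever nothing else is named, with each barrier counted from the separated molecules.

What does a change of basis set with the same functional do? In the calculation, going from B3LYP-D3(BJ)/def2-SVP to B3LYP-D3(BJ)/6-31G(d)//B3LYP-D3(BJ)/def2-SVP, in electronic energy in the gas phase, moves the barrier, counted from the separated molecules, by 0.0 kcal/mol, which counts as about the same.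

What about the other functionals? Here going from B3LYP-D3(BJ)/def2-SVP to PBE0-D3(BJ)/def2-SVP//B3LYP-D3(BJ)/def2-SVP, in electronic energy in the gas phase, lowers the barrier, counted from the separated molecules, by 1.7 kcal/mol. With the triple-zeta basis, going from B3LYP-D3(BJ)/def2-SVP to PBE0-D3(BJ)/def2-TZVP//B3LYP-D3(BJ)/def2-SVP, in electronic energy in the gas phase, raises the barrier, counted from the separated molecules, by 1.8 kcal/mol. For the remaining level, going from B3LYP-D3(BJ)/def2-SVP to ωB97X-D/6-311+G(d,p)//B3LYP-D3(BJ)/def2-SVP, in electronic energy in the gas phase, raises the barrier, counted from the separated molecules, by 6.9 kcal/mol.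

Which barriers stand behind these shifts? Computed level by level, the barrier in electronic energy above the separated molecules in the gas phase, always with the saddle point and the minima on both sides as optimised at B3LYP-D3(BJ)/def2-SVP, comes to 5.4 kcal/mol at B3LYP-D3(BJ)/def2-SVP, 5.5 kcal/mol at B3LYP-D3(BJ)/6-31G(d), 3.8 kcal/mol at PBE0-D3(BJ)/def2-SVP, 7.2 kcal/mol at PBE0-D3(BJ)/def2-TZVP and 12.4 kcal/mol at ωB97X-D/6-311+G(d,p).

And the energy of the product side against the starting molecules? The geometry's own level yields a reaction energy in electronic energy between the separate, relaxed molecules of the two sides at B3LYP-D3(BJ)/def2-SVP in the gas phase that comes to -44.9 kcal/mol. The second basis set brings a reaction energy in electronic energy between the separate, relaxed molecules of the two sides at B3LYP-D3(BJ)/6-31G(d)//B3LYP-D3(BJ)/def2-SVP in the gas phase that comes to -43.8 kcal/mol. Next comes a reaction energy in electronic energy between the separate, relaxed molecules of the two sides at PBE0-D3(BJ)/def2-SVP//B3LYP-D3(BJ)/def2-SVP in the gas phase that comes to -55.1 kcal/mol. Then there is a reaction energy in electronic energy between the separate, relaxed molecules of the two sides at PBE0-D3(BJ)/def2-TZVP//B3LYP-D3(BJ)/def2-SVP in the gas phase that comes to -48.0 kcal/mol. The series closes with a reaction energy in electronic energy between the separate, relaxed molecules of the two sides at ωB97X-D/6-311+G(d,p)//B3LYP-D3(BJ)/def2-SVP in the gas phase that comes to -47.2 kcal/mol.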